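The drawing reads `N#Cc1cccc([C:9]#[CH:3])c1.C1CO[BH:6]O1>>N#Cc1cccc(/[CH:9]=[CH:3]/[B:6]2OCCO2)c1`. C9 of the triple bond carries the benzene ring, with the cyano group meta to it; C3, at the other end, carries a hydrogen. B6 sits in a five-membered ring between two oxygens and carries H6.

The step drawn here, read from left to right, is a hydroboration of an alkyne by a free monomeric borane, boron and hydrogen adding to one side over four centres. Partner A is `[CH:3]#[C:9]c1cccc(C#N)c1`, which bears C3 and C9, and partner B is `[BH:6]1OCCO1`, which bears H6 and B6.

Two bonds form, C3-B6 at the end bearing a hydrogen and C9-H6 at the end bearing the ring, and B6-H6 breaks. How long are these three at the saddle point? The optimised structure has lengths of 1.77 Å for C3-B6 and 1.70 Å for C9-H6 and 1.27 Å for B6-H6 at the transition state. The path begins with B6-H6 measuring 1.20 Å at the reactant end of the path. It ends with C3-B6 measuring 1.55 Å at the product end of the path and C9-H6 measuring 1.10 Å.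

The bond orders are of Wiberg's kind, in the IAO basis and the charges are IAO charges, at B3LYP-D3(BJ)/def2-SVP. How far has each bond come? C3-B6 has made 51% of its change in bond order at the transition state, while C9-H6 has made 17% of its change in bond order. B6-H6 has made 31% of its change in bond order. C3-B6 is further along than C9-H6 at the transition state.

Where does this place the saddle point between reactant and product? The three forming and breaking bonds have made 33% of their change in bond order on average at the transition state, and this is an early transition state. Does the path pause anywhere on the way? The path has a single stage.

What moves in the imaginary mode? The saddle point has a single imaginary frequency of 658i cm-1, and of the stretching of the three forming and breaking bonds in the imaginary mode, C9-H6 makes up 81%.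

Which partner gives electrons? Partner A has given up 0.20 e of charge at the transition state, and partner B has taken up 0.20 e of charge at the transition state. The path begins with a charge of -0.03 e on C9 at the reactant end of the path and passes through a charge of 0.11 e on C9 at the transition state.

How high is the climb? What follows is free energy (harmonic, 1 M) at ωB97M-V/def2-TZVP on geometries from B3LYP-D3(BJ)/def2-SVP in the gas phase, with each barrier counted from the separated molecules, wherever nothing else is named. The calculation gives a barrier of 45.5 kcal/mol in free energy (harmonic, 1 M) above the separated molecules at ωB97M-V/def2-TZVP//B3LYP-D3(BJ)/def2-SVP in the gas phase.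

What does it cost to bend each partner into shape? The electronic distortion energy of partner B at B3LYP-D3(BJ)/def2-SVP in the gas phase, 26.4 kcal/mol, is larger than that of partner A, 9.7 kcal/mol. The 9.7 kcal/mol of electronic energy to distort partner A, the 26.4 kcal/mol of electronic energy to distort partner B and the electronic interaction energy of -2.6 kcal/mol between them add up to the barrier of 33.5 kcal/mol in electronic energy above the separated molecules at B3LYP-D3(BJ)/def2-SVP in the gas phase.

Where does the step end? It closes with a reaction energy of -37.8 kcal/mol in free energy (harmonic, 1 M) between the separate, relaxed molecules of the two sides at ωB97M-V/def2-TZVP//B3LYP-D3(BJ)/def2-SVP in the gas phase.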